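`C1[C@@H](OC(=O)N1c1ccc(N2CCN(CC2)c2nn[c:2]([Cl:4])c(C)c2C)c(F)c1)CNC(=O)C.C[S-:8]`

The first thought on seeing the structures goes to C2 and its chlorine: `C1[C@@H](OC(=O)N1c1ccc(N2CCN(CC2)c2nn[c:2]([Cl:4])c(C)c2C)c(F)c1)CNC(=O)C.C[S-:8]>>N1(C[C@H](CNC(C)=O)OC1=O)c1ccc(N2CCN(CC2)c2nn[c:2](c(C)c2C)[S:8]C)c(F)c1.[Cl-:4]`. As drawn, the step is an attack by an anionic nucleophile on an aromatic carbon that carries a halogen. In the substrate C2 carries Cl4 and is bonded to a ring nitrogen and to a ring carbon with a methyl group. A second ring nitrogen stands next to the first, and a piperazine nitrogen is attached to the ring on the far side. The methanethiolate brings the sulfur S8 with its negative formal charge. Two bonds change: C2-S8 forms and C2-Cl4 breaks.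

The forecaster reasoned that the two ring nitrogens should activate C2 by taking up negative charge. Methanethiolate was thought to be a soft and, mistakenly, fairly weak nucleophile (it is in fact a strong one), and chloride a good leaving group. The forecaster expected one near-concerted displacement, with chloride leaving alongside sulfur attack. The forecaster argued that the piperazine nitrogen would donate electron density into the ring and lessen its electrophilicity, and that the two methyl groups would donate weakly. The forecaster assumed that the bare anion in the gas phase would sit on the acetamide hydrogen, and that this anchored arrangement would be lost when sulfur moved to C2. It reasoned that this loss would push the barrier up further. It also reasoned that anions in the gas phase would be reactive, and that the large polarisable molecule would help the delocalised transition state. The forecaster concluded that these opposing effects would fix the height of the barrier. The forecaster expected the stabilised ring and the supposedly poor nucleophile to give a fairly central transition state. C2-S8 should lie beyond its product length there, and C2-Cl4 should be stretched beyond its reactant length.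

The neural network potential OrbMol v2 provided the coordinates and energies. The measure is gas-phase electronic energy, from the partners' complex. This step has a barrier of 26.8 kcal/mol. The blind forecast of 19.0 kcal/mol for the barrier proved 7.8 kcal/mol too low. The two sides of the step differ by a reaction energy of -20.6 kcal/mol from start to end of the path, with the products still together as one complex. Only one starting conformer and arrangement of the partners was followed.

GFN2-xTB supplied both the charges and the Wiberg bond orders. The saddle point carries a bond order of 0.65 for C2-S8 at the transition state and a bond order of 0.79 for C2-Cl4. The product has C2-S8 measuring 1.78 Å at the path's product end. The saddle point has a C2-S8 separation of 2.04 Å in the transition state. The guess of 2.15 Å for C2-S8 was 0.11 Å too long. The reactant has a C2-Cl4 distance of 1.75 Å in the path's first minimum. The saddle point shows a C2-Cl4 length of 1.89 Å in the transition state. The forecast of 2.05 Å for C2-Cl4 lay 0.16 Å too long. The potential mimics ωB97M-V/def2-TZVPD. The energy of the saddle point was lowered by three tenths of a kcal/mol, a correction fitted to DFT on related steps.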